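`[CH2:7]=[N+:8]=[N-:5].FC(F)[C:4]#[CH:2]`

Two bonds have to be made: C7-C2 and N5-C4. No bond is drawn as breaking. I write the step down and start from that. Here it is as drawn: `[CH2:7]=[N+:8]=[N-:5].FC(F)[C:4]#[CH:2]>>FC(F)[C:4]1=[CH:2][CH2:7][N:8]=[N:5]1`

As drawn, from left to right, this step is a 1,3-dipolar cycloaddition of a diazo compound to an alkyne.

I take the partners one at a time. One partner is `[CH2:7]=[N+:8]=[N-:5]`. Its chain runs C7, N8, N5. C7 is a methylene end with two hydrogens. N8 carries the plus charge. N5 carries the minus charge and is the terminal atom of the chain. The other partner is `FC(F)[C:4]#[CH:2]`. C4 and C2 share the triple bond. C2 holds one hydrogen. C4 holds the difluoromethyl group. C7 goes to C2 and N5 goes to C4, so each end of the chain meets one carbon of the triple bond.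

Now the other side of the arrow: `FC(F)[C:4]1=[CH:2][CH2:7][N:8]=[N:5]1`. Its ring has five atoms: C4, C2, C7, N8 and N5. In the ring N5 stands between N8 and C4, and C7 stands between N8 and C2. The chain of three atoms and the pair of carbons make up that ring. The difluoromethyl group stays on C4, and the hydrogen stays on C2. C7 keeps its two hydrogens. C7-N8 drops to a single bond. C2-C4 is a triple bond on the left and a double bond in the ring. I commit to the plain count: two new bonds, one new ring.

That settles what the drawing tells me. The rest needs the calculation, and I fix its terms now. Here the level is B3LYP-D3(BJ)/def2-SVP in the gas phase, energies are told in electronic energy and a barrier is measured from the complex of the two partners, save where something else is named. The bond orders are of Wiberg's kind, in the IAO basis.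

On the climb I watch C7-C2 and N5-C4. 26% of the way along the stretch of the path in which the bonds change, the electronic energy at B3LYP-D3(BJ)/def2-SVP in the gas phase lies 13.4 kcal/mol above the complex of the two partners; C7-C2 measures 2.28 Å (bond order 0.27), N5-C4 measures 2.43 Å (0.18).

Where does the transition state lie? The transition state lies at 29% of the stretch of the path in which the bonds change.

How high does it stand? The calculation has a barrier of 13.6 kcal/mol above the complex of the two partners, in electronic energy at B3LYP-D3(BJ)/def2-SVP in the gas phase. Beside it stands a barrier of 15.8 kcal/mol above the complex of the two partners, in electronic energy at ωB97M-V/def2-TZVP//B3LYP-D3(BJ)/def2-SVP in the gas phase.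

How far have the two forming bonds come at that point? At the transition state the two forming bonds stand, on average, at 25% of their change in bond order; under 40% counts as early and over 60% as late, so it is early; the per cent of the stretch measures something else, the place on the way. Along the path the bonds change in one stage.

Beyond the transition state I read C7-C2 and N5-C4 once more. 77% of the way along the stretch of the path in which the bonds change, the electronic energy at B3LYP-D3(BJ)/def2-SVP in the gas phase lies 24.6 kcal/mol below the complex of the two partners; C7-C2 measures 1.58 Å (bond order 0.96), N5-C4 measures 1.89 Å (0.76).

The point at 77% of that stretch is not the path's end: its energy stands 30.0 kcal/mol above the minimum at the product end of the path. The step carries a -54.6 kcal/mol reaction energy between the minima at the two ends of the path, in electronic energy at B3LYP-D3(BJ)/def2-SVP in the gas phase.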